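`C[C:3](C)=[N+:1]=[N-:4].O=[N+]([O-])c1ccc([C:2](c2ccccc2)=[S:9])cc1`

Two methyl groups sit on C3 of `C[C:3](C)=[N+:1]=[N-:4]`, the carbon end of the diazo unit; N1 stands next to it with a formal positive charge, and the terminal N4 bears a formal negative charge. In the other partner, `O=[N+]([O-])c1ccc([C:2](c2ccccc2)=[S:9])cc1`, C2 is double-bonded to S9 and carries a phenyl group and a second phenyl ring with a nitro group para to C2. The product side is `C[C:3]1(C)[N:1]=[N:4][C@@:2](c2ccccc2)(c2ccc([N+](=O)[O-])cc2)[S:9]1`.

As drawn, from left to right, this step is a 1,3-dipolar cycloaddition of a diazo compound to a thiocarbonyl group. The other way round in which these two partners could join is not computed here, so this calculation says nothing on which way round is preferred.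

The two partners end as one molecule, whose five-membered ring runs from C3 through N1, N4 and C2 to S9 and closes back on C3. Two bonds are new: C3-S9 joins the carbon end of the diazo unit to the sulfur of the thiocarbonyl group, and N4-C2 joins the terminal nitrogen to the thiocarbonyl carbon. C3-N1 drops to a single bond, and S9-C2 drops to a single bond. The formal charges drawn on N1 and N4 are gone in the product, where the ring holds a double bond between these two nitrogens. Each of C3 and C2 has three neighbours in its reactant and four in the product. At C3 these are N1, S9 and the two methyl groups, two of the four being identical. At C2 they are N4, S9 and the two different aromatic rings, four different groups, and the product is drawn with one configuration at this carbon.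

A reaction energy is the difference between the separate, relaxed molecules of the two sides; both levels are run on one set of geometries, from B3LYP-D3(BJ)/def2-SVP; electronic energies in the gas phase are used throughout. At B3LYP-D3(BJ)/def2-SVP this step's reaction energy is -28.3 kcal/mol; at ωB97M-V/def2-TZVP it is -36.7 kcal/mol; the shift is -8.4 kcal/mol. Among the 71 steps counted for this class, shifts run from -6.2 kcal/mol to -4.2 kcal/mol in eight cases of ten, with a median of -5.2 kcal/mol; this step, not one of those counted, lies under that span. For a further step in this class, take 5.2 kcal/mol off its reaction energy at B3LYP-D3(BJ)/def2-SVP to estimate the one at ωB97M-V/def2-TZVP, with a margin of 1.0 kcal/mol (how far the span above reaches from its median); such a margin covers the move from one level to the other and says nothing of the error left at the second. Applied to this step, the rule turns -28.3 kcal/mol into -33.5 kcal/mol (less 5.2 kcal/mol); the value computed at ωB97M-V/def2-TZVP is -36.7 kcal/mol; the difference, 3.2 kcal/mol, is outside the margin.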